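The bromine atom in `Br[C:5]#[N+:4][O-:9]` sits on C5, the carbon end of a three-atom chain in which C5 is triple-bonded to N4 and N4 carries O9. As drawn, N4 bears a formal positive charge and O9 a formal negative one. The other molecule, `CO/[CH:2]=[CH:6]/C`, is an alkene with its double bond between C2 and C6: C2 carries a methoxy group through its oxygen, C6 carries a methyl group, and each of the two carbons keeps one hydrogen. The ends of the chain, C5 and O9, have to bond to the two alkene carbons, and a five-membered ring closes from C5, N4, O9, C2 and C6.

Two orientations are open, and they differ in the pairing alone. The methoxy-bearing carbon at carbon path is drawn as `Br[C:5]#[N+:4][O-:9].CO/[CH:2]=[CH:6]/C>>CO[C@H:2]1[C:5](Br)=[N:4][O:9][C@@H:6]1C`. Here C5-C2 and O9-C6 form, C5-N4 drops to a double bond, and C2-C6 drops to a single bond. In this ring the carbon bearing the methoxy group stands next to the carbon bearing bromine, and the methyl-bearing C6 is bonded to the ring oxygen. The methoxy-bearing carbon at oxygen path is drawn as `Br[C:5]#[N+:4][O-:9].CO/[CH:2]=[CH:6]/C>>CO[C@@H:2]1[O:9][N:4]=[C:5](Br)[C@H:6]1C`. Here C5-C6 and O9-C2 form, C5-N4 drops to a double bond, and C6-C2 again drops to a single bond. Now C2 is bonded to O9 and to the methoxy oxygen, and the methyl-bearing C6 stands next to the bromine-bearing C5.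

The forecaster reasoned that the methoxy group would donate strongly into the double bond through its lone pair. The forecaster expected C6 to become the nucleophilic end of the alkene and C2 the electrophilic end. The forecaster thought that C5 would be the electrophilic end of the dipole with the larger share of the accepting orbital, and that O9 would be the nucleophilic end. It reasoned that bromine on C5 would sharpen that electrophilic character. The forecaster judged that the best orbital match would pair C6 with C5 and C2 with O9. The opposite pairing should set C2 against C5 as two electron-poor carbons, and that mismatch should add to its barrier. The forecaster expected that the methoxy-bearing carbon at oxygen path would have the lower barrier, and it guessed a definite size for the gap.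

The level is ωB97M-V/def2-TZVP//B3LYP-D3(BJ)/def2-SVP in the gas phase, the energies are given in electronic energy and a barrier is counted from the separated molecules, unless something else is named. On the ordering of the two barriers, the blind forecast that the methoxy-bearing carbon at oxygen path would have the lower barrier holds: the barrier in electronic energy above the separated molecules at ωB97M-V/def2-TZVP//B3LYP-D3(BJ)/def2-SVP in the gas phase on the methoxy-bearing carbon at oxygen path, 9.4 kcal/mol, is lower than that on the methoxy-bearing carbon at carbon path, 13.1 kcal/mol. The blind forecast of 4.0 kcal/mol for the gap by which the methoxy-bearing carbon at oxygen path would lie below the other, both barriers taken in electronic energy above the separated molecules at ωB97M-V/def2-TZVP//B3LYP-D3(BJ)/def2-SVP in the gas phase, came out 0.3 kcal/mol too large, which counts as a hit.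

In each of the two saddle points the reacting atoms form a ring of five atoms. Bond orders are Wiberg bond orders in the IAO basis and charges are IAO charges, at B3LYP-D3(BJ)/def2-SVP. One saddle point has lengths of 2.23 Å for C5-C2 and 2.39 Å for O9-C6 at the transition state of the methoxy-bearing carbon at carbon path. The other has lengths of 2.30 Å for C5-C6 and 2.63 Å for O9-C2 at the transition state of the methoxy-bearing carbon at oxygen path. Regarding progress along each path, the transition state is early in both paths.

Setting the two barriers side by side, the barrier in electronic energy above the separated molecules at ωB97M-V/def2-TZVP//B3LYP-D3(BJ)/def2-SVP in the gas phase of the methoxy-bearing carbon at oxygen path lies 3.7 kcal/mol below that of the methoxy-bearing carbon at carbon path. For this fork, the methoxy-bearing carbon at oxygen path is favoured over the methoxy-bearing carbon at carbon path, of the paths computed.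

At the carbon end of the chain, the charge on C5 at the transition state of the methoxy-bearing carbon at carbon path, -0.14 e, and that at the transition state of the methoxy-bearing carbon at oxygen path, -0.13 e, are about the same. At the oxygen end, the charge on O9 at the transition state of the methoxy-bearing carbon at oxygen path, -0.36 e, is more negative than that at the transition state of the methoxy-bearing carbon at carbon path, -0.33 e. On the alkene carbons, one saddle point has 0.06 e on C2 at the transition state of the methoxy-bearing carbon at carbon path and -0.15 e on C6. On those atoms, the other saddle point has 0.09 e on C2 at the transition state of the methoxy-bearing carbon at oxygen path and -0.18 e on C6.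

For the two products, the reaction energy in electronic energy between the separate, relaxed molecules of the two sides at ωB97M-V/def2-TZVP//B3LYP-D3(BJ)/def2-SVP in the gas phase on the methoxy-bearing carbon at carbon path, -55.4 kcal/mol, is higher than that on the methoxy-bearing carbon at oxygen path, -62.9 kcal/mol. One further pair of barriers remains: the barrier in electronic energy above the separated molecules at B3LYP-D3(BJ)/def2-SVP in the gas phase on the methoxy-bearing carbon at oxygen path, 4.0 kcal/mol, is lower than that on the methoxy-bearing carbon at carbon path, 7.8 kcal/mol.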